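`c1ccc([N+:6](=[CH2:8])[O-:5])cc1.COC[C:4]#[N:7]`

Start with the bonds that have to be made, C8-N7 and O5-C4, and find their atoms in the reaction as drawn: `c1ccc([N+:6](=[CH2:8])[O-:5])cc1.COC[C:4]#[N:7]>>COC[C:4]1=[N:7][CH2:8][N:6](c2ccccc2)[O:5]1`. As drawn, from left to right, this step is a 1,3-dipolar cycloaddition of a nitrone to a nitrile. Now look at each molecule in turn. The nitrone is `[CH2:8]=[N+:6]([O-:5])c1ccccc1`: its methylene carbon, C8, is double-bonded to N6, and N6 carries a phenyl ring and O5. Where do the formal charges stand? N6 bears the plus and O5 the minus. The nitrile is `COC[C:4]#[N:7]`: C4 and N7 share a triple bond, N7 is the terminal atom, and C4 carries a methoxymethyl group. Which atom meets which? The methylene carbon C8 meets the nitrile nitrogen N7, and the nitrone oxygen O5 meets the nitrile carbon C4. And what has to be broken? As drawn, no bond breaks outright. C8-N6 drops to a single bond. N7-C4 drops to a double bond. N6-O5 is drawn as a single bond on both sides of the arrow. The bonds of the phenyl ring and of the methoxymethyl group are drawn the same on both sides as well. What is new in the product, `COC[C:4]1=[N:7][CH2:8][N:6](c2ccccc2)[O:5]1`? A ring closes through C4, N7, C8, N6 and O5, and both formal charges are gone. C4 now bears O5, a double bond to N7 and the methoxymethyl group, while C8 is a methylene carbon between N7 and N6. The geometries come from B3LYP-D3(BJ)/def2-SVP; the barriers, electronic energies in the gas phase, count from the separated molecules. At B3LYP-D3(BJ)/def2-SVP this step's barrier is 4.3 kcal/mol, at B3LYP-D3(BJ)/def2-TZVP 8.8 kcal/mol: a move by +4.5 kcal/mol. In its class, 49 steps computed alike, the same change comes to +4.9 kcal/mol in the median and to between +4.1 kcal/mol and +5.5 kcal/mol in eight of ten: this step lies inside that span. For a next step of this class computed alike: add the class's median to the barrier at B3LYP-D3(BJ)/def2-SVP and allow for 0.8 kcal/mol: in eight of ten or more of these steps the sum lay that near the barrier at B3LYP-D3(BJ)/def2-TZVP. On this step itself 4.3 kcal/mol with the median added gives 9.2 kcal/mol, 0.4 kcal/mol from the 8.8 kcal/mol at B3LYP-D3(BJ)/def2-TZVP: within that allowance; with nothing added the two barriers lie 4.5 kcal/mol apart; this step is itself among the 49 steps counted.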